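`COC(OC)[c:2]1[n:8][s:4][c:7](=O)[o:3]1`

For my own reference, what sits on the reacting atoms as drawn: C2 carries a dimethoxymethyl group, which is one carbon bearing two methoxy groups and a hydrogen. C7 carries a carbonyl oxygen outside the ring. N8, S4 and O3 carry nothing beyond their ring neighbours. The two methoxy groups stand on the carbon next to C2, with neither of them on a reacting atom.

The whole step, labelled: `COC(OC)[c:2]1[n:8][s:4][c:7](=O)[o:3]1>>COC(OC)[C:2]#[N+:8][S-:4].O=[C:7]=[O:3]`.

The step drawn here, read from left to right, is a loss of carbon dioxide from a 1,3,4-oxathiazol-2-one to a nitrile sulfide.

Now the atoms one at a time. The reactant is a single five-membered ring with no formal charges as drawn. Going round it: C2, N8, S4, C7, O3, and back to C2. So C7 sits between S4 and O3, and C2 sits between O3 and N8.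

Two bonds break: C2-O3 and S4-C7. Cutting those two splits the ring into two fragments, one molecule in and two molecules out. One fragment is C7 with O3 and the carbonyl oxygen. The other is C2, N8 and S4, still carrying the dimethoxymethyl group on C2.

No new bond joins atoms that were apart: every pair bonded in the products is already bonded in the reactant. What changes on the surviving links is their order. C7-O3 rises to a double bond, and the carbonyl oxygen stays on C7, which gives carbon dioxide, `O=C=O`. C2-N8 ends as the triple bond of the open chain `COC(OC)[C:2]#[N+:8][S-:4]`. In that chain S4 is the terminal atom and bears a formal negative charge, while N8 bears a formal positive charge. The two charges cancel within that one molecule. The dimethoxymethyl group comes through as drawn, with none of its bonds among those that change.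

Note to self, the questions to carry to the path: how high is the saddle point, how far along are C2-O3 and S4-C7 there, and which of the two is further? And where does this step stand among others of its class?

Counted from the minimum at the reactant end of the path, the energies are electronic, at B3LYP-D3(BJ)/def2-SVP in the gas phase; how far a bond has come is measured by the share made of its change in Wiberg bond order from end to end of the path. The barrier comes to 35.2 kcal/mol, the reaction energy to +9.8 kcal/mol. The saddle point in numbers: C2-O3 2.01 Å (bond order 0.28) and S4-C7 2.27 Å (bond order 0.48). 64%: so far, on the mean, the two breaking bonds have come at the saddle point; over 201 steps of the class, computed alike, the median is 62%, and the middle eight tenths run from 61% to 63%: this step lies at the upper edge of that span, within a point of its end. Up to a reaction energy of +8.4 kcal/mol, their median, these steps make up the less uphill half, with saddle points at a median of 62%; the other half at 62%: within a point of each other: in this class the two halves do not part; this step is of the more uphill half. Beside two other classes computed alike, from the most downhill on, each with its median reaction energy and the median of how far the bonds have come at its saddle points: a diimide reduction of an alkene, 231 steps: -71.4 kcal/mol, 21%; a rearrangement of an isocyanide to a nitrile, 195 steps: -19.3 kcal/mol, 61%; this step's class, 201 steps: +8.4 kcal/mol, 62%. Of every 100 steps of this step's class 100 have the bond in C2-O3's place further along at the saddle point, 0 the one in S4-C7's place, and in 0 the two are level or no call can be made; in this step C2-O3 is the further along. In this step's class the bonds have come within one point of the class's median in eight of ten or more of the steps: so much to allow for on a next step of the class. This step's barrier is better taken from ωB97M-V/def2-TZVP, which on the same geometries gives 42.4 kcal/mol. ωB97M-V/def2-TZVP also gives this step a reaction energy of +17.8 kcal/mol, though it may overshoot there. At ωB97M-V/def2-TZVP the median reaction energy for this step's class would be about +17 kcal/mol in place of +8.4 kcal/mol.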